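What bonds change in the step drawn here, and what barrier does the calculation give for it and for a further step of its class?

In the reactant `C[S@:4](=[O:6])[S:9][CH2:7]c1cccc(C(F)(F)F)c1`, S4 carries a methyl group, a doubly bonded oxygen, O6, and a second sulfur, S9, and it is drawn with a defined configuration. S9 is bonded to C7, a methylene carbon that bears two hydrogens, H7 among them, and a benzene ring. That ring has a trifluoromethyl group in the meta position to C7. The step as drawn is `C[S@:4](=[O:6])[S:9][CH2:7]c1cccc(C(F)(F)F)c1>>C[S:4][OH:6].FC(F)(F)c1cccc([CH:7]=[S:9])c1`. As drawn, from left to right, this step is a syn elimination of a thiosulfinate over five centres, giving a thiocarbonyl compound and a sulfenic acid.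

H7 passes from C7 to O6, so the H7-C7 bond breaks and H7-O6 forms. S9-S4 breaks as well, and this is the bond that separates the two product molecules. S4-O6 drops to a single bond, and C7-S9 rises to a double bond. At the saddle point the reacting atoms H7, C7, S9, S4 and O6 form a ring of five atoms. The sulfenic acid `C[S:4][OH:6]` contains S4, bonded to its methyl carbon and to O6, with the former H7 on O6. The thiocarbonyl compound `FC(F)(F)c1cccc([CH:7]=[S:9])c1` contains C7 and S9, and C7 in it bears one hydrogen.

As its zero a barrier has the reactant at its lowest located minimum; every barrier here is an electronic energy at B3LYP-D3(BJ)/def2-SVP; a solvent model enters by single points alone, on the geometries optimised in the gas phase. In the gas phase this step's barrier is 15.8 kcal/mol; in a conductor-like polarizable continuum model of acetonitrile it is 16.0 kcal/mol, and the shift is +0.2 kcal/mol. In the class as counted, 89 steps, the shift of the barrier has +0.9 kcal/mol as its median and +0.1 kcal/mol to +1.5 kcal/mol as the span of eight in ten; this step belongs to those counted and lies within that span. Should a further step of the class come up, the barrier in the conductor-like model of acetonitrile is estimated as the one in the gas phase plus 0.9 kcal/mol, in most cases within 0.8 kcal/mol (so far does the span reach from its median); what the margin covers is the shift's spread among the counted steps, not a model's error; the margin of this class is larger than half of its median shift (0.8 kcal/mol against 0.9 kcal/mol): in eight of ten counted steps the barrier shifts the same way, by +0.1 kcal/mol at one end and +1.5 kcal/mol at the other. For the step at hand, 15.8 kcal/mol plus 0.9 kcal/mol gives 16.7 kcal/mol, while the conductor-like model of acetonitrile gives 16.0 kcal/mol, a distance of 0.7 kcal/mol, inside the margin; had nothing been added, only 0.2 kcal/mol would lie between the two: this step is served better without the rule.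

How often such an estimate holds was counted on some computed cases of the class; for further cases it may hold less often.

The def2-SVP basis is too small for the bonds of oxidised sulfur. With the geometries unchanged, a better level, ωB97M-V/def2-TZVP, gives this step a gas-phase barrier of 25.6 kcal/mol.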